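What can I read off this step's structures, and what does its barrier come to in two kinds of calculation?

Start with the groups on the reacting atoms, as drawn in `CC[C:7]#[N+:1][CH2-:2].C[Si](C)(C)[C:6]#[CH:9]>>CC[C:7]1=[N:1][CH2:2][C:6]([Si](C)(C)C)=[CH:9]1`.

As drawn, from left to right, this step is a 1,3-dipolar cycloaddition of a nitrile ylide to an alkyne.

One molecule is a chain of three atoms, C7, N1 and C2. C7 carries an ethyl group and is triply bonded to N1, which bears the formal positive charge. C2 is a methylene end and bears the formal negative charge. The other molecule is a terminal alkyne, with a triple bond between C6 and C9. C6 carries the trimethylsilyl group and C9 carries one hydrogen.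

Two bonds form. The new bond C7-C9 joins the ethyl-bearing carbon to the hydrogen-bearing alkyne carbon, and the new bond C2-C6 joins the methylene end to the silyl-bearing alkyne carbon. The new ring of the product has five atoms, four carbons and one nitrogen. It holds two double bonds, one from the ethyl-bearing carbon to nitrogen and one between the two alkyne carbons, and it bears no formal charge.

Gas phase, electronic energies, barriers from the separated molecules; the geometries come from B3LYP-D3(BJ)/def2-SVP.

2.7 kcal/mol at B3LYP-D3(BJ)/def2-SVP, 4.4 kcal/mol at B3LYP-D3(BJ)/def2-TZVP: this step's barrier moves by +1.7 kcal/mol between the two.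

The moves of 415 steps computed alike in its class have the median +1.6 kcal/mol; between +1.3 kcal/mol and +2.2 kcal/mol fall eight of ten moves: this step lies inside that span.

On a next step computed alike the B3LYP-D3(BJ)/def2-SVP barrier and the class's median together estimate the barrier that B3LYP-D3(BJ)/def2-TZVP would give, allowance 0.6 kcal/mol: it held in eight of ten or more of these steps.

With nothing added this step's barriers at B3LYP-D3(BJ)/def2-SVP and at B3LYP-D3(BJ)/def2-TZVP lie 1.7 kcal/mol apart; the sum with the median, 4.3 kcal/mol, is 0.1 kcal/mol off, within the allowance.

The 415 steps counted include this step.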